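`Cl[C:6]1=[C:1](c2ccoc2)[O:4][C:10](=[O:8])[C:7]1=[O:9]>>[O+:8]#[C-:10].Cl[C:6]([C:1](c1ccoc1)=[O:4])=[C:7]=[O:9]`

`CC(C)[C:1]1=[C:6](Cl)[C:7](=[O:9])[C:10](=[O:8])[O:4]1>>CC(C)[C:1]([C:6](Cl)=[C:7]=[O:9])=[O:4].[C-:10]#[O+:8]`

The pair shown is made of two reactions of a single class: each time, from left to right as drawn, a loss of carbon monoxide from a furan-2,3-dione to an alpha-oxoketene.

The 3-furyl member and the isopropyl member share one reacting core, and its atoms carry the same labels in both. On the left-hand side of each stands a single molecule: a five-membered ring of C1, C6, C7, C10 and O4, with chlorine on C6 and a doubly bonded oxygen on each of C7 and C10. On the right-hand side stand two molecules: carbon monoxide, made of C10 and O8, and an open-chain alpha-oxoketene in which C6, still bearing chlorine, links the ketene carbon C7 to the ketone carbon C1. Two bonds are gone, O4-C10 and C10-C7, and no new bond joins atoms that were apart on the left-hand side. Among the bonds that remain, O4-C1 rises to a double bond, C7-C6 rises to a double bond, C6-C1 drops to a single bond, and C10-O8 rises to a triple bond. The one group that changes is the 3-furyl group of the one member and the isopropyl group of the other. On both sides of the reaction it is attached directly to C1, an atom whose bonds change. In the ring, O4 stands between C1 and C10, which puts the group further off from the two bonds that break.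

For both members the reaction energy is taken between the separate, relaxed molecules of the two sides, right-hand side less left-hand side; which member has the lower, that is the more negative, reaction energy is said only for differences above 1.0 kcal/mol; at neither level is a structure relaxed again: reactants and products stand as optimised at B3LYP-D3(BJ)/def2-SVP; neither the kind of energy nor the medium changes: each number is an electronic reaction energy in the gas phase.

The 3-furyl member's reaction energy at M06-2X/def2-TZVP amounts to 22.0 kcal/mol, the isopropyl member's to 19.4 kcal/mol, so that the isopropyl member lies 2.6 kcal/mol lower.

Taken at ωB97M-V/def2-TZVP, the reaction energy is 20.7 kcal/mol in the 3-furyl member's case and 19.0 kcal/mol in the isopropyl member's; the isopropyl member's reaction energy is the lower of the two, by 1.7 kcal/mol.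

Subtracting the 3-furyl member's reaction energy from the isopropyl member's gives the energy of a formal exchange: the isopropyl member's reaction forwards, the 3-furyl member's backwards.

The 3-furyl member's reaction energy shifts by -1.3 kcal/mol between M06-2X/def2-TZVP and ωB97M-V/def2-TZVP; the isopropyl member's shifts by -0.4 kcal/mol; the difference between the two changes by 0.9 kcal/mol, from -2.6 kcal/mol to -1.7 kcal/mol.

Within the class (391 counted pairs from 284 reactions), 0.2 kcal/mol is the median size of a difference's change, 0.7 kcal/mol that of a reaction energy's shift; in eight pairs out of ten the change is 0.8 kcal/mol or less; ranking is possible at M06-2X/def2-TZVP for 229 pairs: at ωB97M-V/def2-TZVP the ranking comes out the same in 212, opposite in none, too close to call in 17; the pairs counted for the class include this pair.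

Given a further pair from this class, the difference at M06-2X/def2-TZVP is kept as the estimate at ωB97M-V/def2-TZVP, with 0.8 kcal/mol either way covering eight cases out of ten; of the 229 ranked pairs the ranking survives in 212; a difference changes by 0.2 kcal/mol in the median, a reaction energy on its own shifts by 0.7 kcal/mol: at least twice as much; the 0.8 kcal/mol reflects how the differences scatter, not how accurate either level is.

This pair's own difference changes by 0.9 kcal/mol between the two settings, outside the rule's 0.8 kcal/mol; and the isopropyl member keeps the lower reaction energy from M06-2X/def2-TZVP to ωB97M-V/def2-TZVP.

How often such an estimate holds was counted on some computed cases of the class; for further cases it may hold less often.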